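Exam question: trace the reaction `[Br-:7].C[N+:4](C)(Cc1ccc([N+](=O)[O-])cc1)[CH3:2]>>[Br:7][CH3:2].C[N:4](C)Cc1ccc([N+](=O)[O-])cc1` along its path from the reactant end to the product end, and give the height of its barrier.

The left side holds two partners. The anion is Br7, a bromide with one formal negative charge and no atom attached to it. The cation is built around N4, a nitrogen with four carbon neighbours and one formal positive charge. Its four groups are the methyl carbon C2, two other methyl groups, and a benzyl group whose ring carries a nitro group in the para position. The methylene carbon of that benzyl group stands between N4 and the ring. C2 carries three hydrogens, and N4 is its one neighbour besides these.

Both species on the right side are neutral, and the net charge of the left side is zero as well. Br7-C2 forms and C2-N4 breaks. The methyl carbon C2 is the atom that passes from one partner to the other: it is bonded to N4 on the left and to Br7 on the right. N4 is then an amine nitrogen with three carbon neighbours: two methyl groups and the benzyl group. The two other methyl groups stay on N4 on both sides, and the ring and its nitro group stand unchanged.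

As drawn, from left to right, this step is a bimolecular nucleophilic substitution at an onium salt by an anion.

The setting, unless another is named: electronic energy, B3LYP-D3(BJ)/ma-def2-SVP (with p functions on hydrogen), a conductor-like polarizable continuum model of acetonitrile, with a barrier measured from the complex of the two partners; the geometries were optimised in that medium too. The bond orders are of Wiberg's kind, in the IAO basis and the charges are IAO charges. Along the path the bonds change in one stage.

The bonds to look at both sit on C2. Take the distances from C2 to Br7 and to N4: at 4% of the stretch of the path in which the bonds change, the electronic energy at B3LYP-D3(BJ)/ma-def2-SVP (with p functions on hydrogen) in a conductor-like polarizable continuum model of acetonitrile is 8.6 kcal/mol above the complex of the two partners, with Br7-C2 at 2.85 Å (bond order 0.06), C2-N4 at 1.61 Å (0.86).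

Where does the transition state lie? The transition state lies at 63% of the stretch of the path in which the bonds change.

How high does it stand? The path has a barrier of 34.2 kcal/mol at B3LYP-D3(BJ)/ma-def2-SVP (with p functions on hydrogen) in a conductor-like polarizable continuum model of acetonitrile, in electronic energy, above the complex of the two partners. Beside it stands a barrier of 37.1 kcal/mol at ωB97M-V/def2-TZVP//B3LYP-D3(BJ)/ma-def2-SVP (with p functions on hydrogen) in a conductor-like polarizable continuum model of acetonitrile, in electronic energy, above the complex of the two partners.

What do the two bonds on C2 show at that point? At 63% of the stretch of the path in which the bonds change, the electronic energy at B3LYP-D3(BJ)/ma-def2-SVP (with p functions on hydrogen) in a conductor-like polarizable continuum model of acetonitrile is 34.2 kcal/mol above the complex of the two partners, with Br7-C2 at 2.34 Å (bond order 0.60), C2-N4 at 2.22 Å (0.30).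

Is the transition state early or late? Judged by how far the bond changes have come at the transition state, 65% on average (under 40% early, over 60% late), the transition state is late; the per cent of the stretch says where it lies on the way, which is another measure.

Again the atoms to look at are Br7, C2 and N4: at 98% of the stretch of the path in which the bonds change, the electronic energy at B3LYP-D3(BJ)/ma-def2-SVP (with p functions on hydrogen) in a conductor-like polarizable continuum model of acetonitrile is 29.3 kcal/mol above the complex of the two partners, with Br7-C2 at 2.03 Å (bond order 0.91), C2-N4 at 2.58 Å (0.06). From the point at 98% of that stretch the energy has 2.0 kcal/mol yet to fall to the minimum at the product end of the path. The calculation gives a 27.3 kcal/mol reaction energy at B3LYP-D3(BJ)/ma-def2-SVP (with p functions on hydrogen) in a conductor-like polarizable continuum model of acetonitrile, in electronic energy, between the minima at the two ends of the path.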